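`C[C:8](=[S:6])[O:7][c:9]1ccc(C#N)cc1`

Before any energy, look at what the drawing gives you. C8 carries a methyl group, and it is bonded to S6 by a double bond and to O7 by a single bond. O7 links C8 to C9, a carbon of a benzene ring, and the cyano group stands on the ring carbon opposite C9. Both S6 and O7 are bonded to C8. Here is the step: `C[C:8](=[S:6])[O:7][c:9]1ccc(C#N)cc1>>C[C:8]([S:6][c:9]1ccc(C#N)cc1)=[O:7]`

The step drawn here, read from left to right, is a 1,3 shift of an aryl group from oxygen to sulfur in O-aryl thiono compounds.

What has to change? Read the two sides against each other. C9-S6 forms and C9-O7 breaks, so the ring moves from O7 to S6. O7-C8 rises to a double bond, and C8-S6 drops to a single bond. The methyl group and the cyano group keep their places in the drawing.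

The saddle point and the minima on both sides were optimised at B3LYP-D3(BJ)/def2-SVP, and every other level here is a single point on those geometries. Two questions are open. How high does this saddle point stand at each level? And how far does the number differ from one level to the next? Before you count anything, one convention: unless something else is named, an energy here is an electronic energy at B3LYP-D3(BJ)/def2-SVP in the gas phase and a barrier is counted from the reactant at its lowest located minimum.

Take the shifts first, and begin with a single term. What does the dispersion term do? At B3LYP-D3(BJ)/def2-SVP, in electronic energy, the D3(BJ) dispersion term moves the barrier, counted from the reactant at its lowest located minimum, by 0.3 kcal/mol: the two values count as about the same. Now try another basis set. Going from B3LYP-D3(BJ)/def2-SVP to B3LYP/6-31G(d)//B3LYP-D3(BJ)/def2-SVP, in electronic energy in the gas phase, moves the barrier, counted from the reactant at its lowest located minimum, by 0.1 kcal/mol: the two values count as about the same (this shift includes the effect of dropping the dispersion correction). Go back to the basis set of the geometry's own level and take another functional. Going from B3LYP-D3(BJ)/def2-SVP to PBE0-D3(BJ)/def2-SVP//B3LYP-D3(BJ)/def2-SVP, in electronic energy in the gas phase, moves the barrier, counted from the reactant at its lowest located minimum, by 0.4 kcal/mol: the two values count as about the same. What about a third functional on that same basis set? Going from B3LYP-D3(BJ)/def2-SVP to ωB97X-D/def2-SVP//B3LYP-D3(BJ)/def2-SVP, in electronic energy in the gas phase, raises the barrier, counted from the reactant at its lowest located minimum, by 3.9 kcal/mol. And that third functional on another basis set? Going from B3LYP-D3(BJ)/def2-SVP to ωB97X-D/6-311+G(d,p)//B3LYP-D3(BJ)/def2-SVP, in electronic energy in the gas phase, raises the barrier, counted from the reactant at its lowest located minimum, by 1.6 kcal/mol.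

Now you can have the barriers themselves, in the same order. You start from a barrier of 39.5 kcal/mol at B3LYP-D3(BJ)/def2-SVP in the gas phase, in electronic energy, above the reactant at its lowest located minimum. Next comes a barrier of 39.8 kcal/mol at B3LYP/def2-SVP//B3LYP-D3(BJ)/def2-SVP in the gas phase, in electronic energy, above the reactant at its lowest located minimum. The calculation then has a barrier of 39.4 kcal/mol at B3LYP/6-31G(d)//B3LYP-D3(BJ)/def2-SVP in the gas phase, in electronic energy, above the reactant at its lowest located minimum. After that stands a barrier of 39.9 kcal/mol at PBE0-D3(BJ)/def2-SVP//B3LYP-D3(BJ)/def2-SVP in the gas phase, in electronic energy, above the reactant at its lowest located minimum. Then you meet a barrier of 43.4 kcal/mol at ωB97X-D/def2-SVP//B3LYP-D3(BJ)/def2-SVP in the gas phase, in electronic energy, above the reactant at its lowest located minimum. The series closes with a barrier of 41.1 kcal/mol at ωB97X-D/6-311+G(d,p)//B3LYP-D3(BJ)/def2-SVP in the gas phase, in electronic energy, above the reactant at its lowest located minimum.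

What about the two ends of the step? Keep the same order here too. You start from a -10.9 kcal/mol reaction energy at B3LYP-D3(BJ)/def2-SVP in the gas phase, in electronic energy, between the reactant and the product, each at its lowest located minimum. Next comes a -10.5 kcal/mol reaction energy at B3LYP/def2-SVP//B3LYP-D3(BJ)/def2-SVP in the gas phase, in electronic energy, between the reactant and the product, each at its lowest located minimum. The calculation then has a -10.0 kcal/mol reaction energy at B3LYP/6-31G(d)//B3LYP-D3(BJ)/def2-SVP in the gas phase, in electronic energy, between the reactant and the product, each at its lowest located minimum. After that stands a -11.0 kcal/mol reaction energy at PBE0-D3(BJ)/def2-SVP//B3LYP-D3(BJ)/def2-SVP in the gas phase, in electronic energy, between the reactant and the product, each at its lowest located minimum. Then you meet a -10.1 kcal/mol reaction energy at ωB97X-D/def2-SVP//B3LYP-D3(BJ)/def2-SVP in the gas phase, in electronic energy, between the reactant and the product, each at its lowest located minimum. The series closes with a -11.9 kcal/mol reaction energy at ωB97X-D/6-311+G(d,p)//B3LYP-D3(BJ)/def2-SVP in the gas phase, in electronic energy, between the reactant and the product, each at its lowest located minimum.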